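Reading `CNC(=O)[C@@H]1C[C@H:3]2[C:5](=O)[O:2][C@@H:1]1[CH:7]=[CH:4]2>>O=[C:5]=[O:2].CNC(=O)[C@@H]1C[CH:3]=[CH:4][CH:7]=[CH:1]1` from the left: the bridgehead C1 bears O2, C7 and a hydrogen, and its neighbour in the saturated bridge carries the methylamide group; the bridgehead C3 bears C5, C4 and a hydrogen, and its neighbour in that bridge is a methylene. As drawn, from left to right, this step is a retro-Diels-Alder loss of carbon dioxide from the bicyclic adduct of a 2-pyrone and an alkene. The reactant has three two-atom bridges between C1 and C3: O2 and C5, where C5 also carries a carbonyl oxygen; C7 and C4, joined by a double bond; and the methylene with the amide-bearing carbon. Any two of these bridges make a six-membered ring. Two bonds break, C3-C5 and C1-O2, and that takes the lactone bridge out whole. O2-C5 rises to a double bond, which gives carbon dioxide. The other product is a six-membered carbon ring in which C3-C4 and C7-C1 each rise to a double bond and C4-C7 drops to a single bond. The methylene and the amide-bearing carbon are the two ring atoms outside these double bonds. Electronic energies in the gas phase, barriers from the reactant at its lowest located minimum; both levels on geometries from B3LYP-D3(BJ)/def2-SVP. Between B3LYP-D3(BJ)/def2-SVP and ωB97M-V/def2-TZVP this step's barrier moves by +7.0 kcal/mol: from 31.7 kcal/mol to 38.7 kcal/mol. Over 244 steps of the class, computed alike, that change has a median of +6.9 kcal/mol; its middle eight tenths run from +6.3 kcal/mol to +7.3 kcal/mol: this step lies inside that span. For a next step of this class computed alike, add the class's median to its barrier at B3LYP-D3(BJ)/def2-SVP and allow 0.6 kcal/mol either way for the barrier at ωB97M-V/def2-TZVP: eight of ten or more of the counted steps lay inside. This step's own barriers, 31.7 kcal/mol at B3LYP-D3(BJ)/def2-SVP and 38.7 kcal/mol at ωB97M-V/def2-TZVP, differ by 7.0 kcal/mol; the class's median added gives a sum of 38.6 kcal/mol, 0.1 kcal/mol away: within the allowance. None of the 244 steps counted is this step.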